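Reading `CC[CH:9]=[C:8]=O.O=[C:7]=[CH:2]Br>>CC[C@H:9]1[C:8](=O)[C@H:2](Br)[C:7]1=O` at the bench-chemist's level of plain structure, I begin with the groups at the reacting carbons. C9 carries an ethyl group and one hydrogen, and C2 carries a bromine and one hydrogen. Next to C9 stands C8, and next to C2 stands C7; each of these two carbons has a double bond to oxygen and a double bond to its carbon neighbour. As drawn, from left to right, this step is a [2+2] cycloaddition of two ketenes to a cyclobutane-1,3-dione.

The ethylketene `CC[CH:9]=[C:8]=O` has a straight run of four carbons, with the ethyl group at one end and C8 with its oxygen at the other. The bromoketene `O=[C:7]=[CH:2]Br` has two carbons in all: C2 with the bromine and C7 with the oxygen.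

Two bonds form, and both run between the two molecules. C9-C7 joins the ethyl-bearing carbon to the carbonyl carbon of the bromoketene. C8-C2 joins the carbonyl carbon of the ethylketene to the bromine-bearing carbon. C9-C8 drops to a single bond, and C2-C7 drops to a single bond. The two carbon-oxygen double bonds stay as drawn, and no atom leaves.

What is new in `CC[C@H:9]1[C:8](=O)[C@H:2](Br)[C:7]1=O` is a four-membered ring of carbons, with C8 opposite C7 and C9 opposite C2. C8 and C7 are now ketone carbons. C9 bears the ethyl group and C2 the bromine, each with its hydrogen, and the drawing gives both of them a defined stereochemistry.

The geometries come from B3LYP-D3(BJ)/def2-SVP; the barriers, electronic energies in the gas phase, count from the separated molecules. 12.6 kcal/mol at M06-2X/def2-TZVP, 12.0 kcal/mol at ωB97M-V/def2-TZVP: this step's barrier moves by -0.6 kcal/mol between the two. For that change the class's median is -0.4 kcal/mol over 99 steps computed alike; eight of ten lie between -1.3 kcal/mol and +0.2 kcal/mol; this step lies inside that span. A small median move, -0.4 kcal/mol: on a next step of this class computed alike allow for 0.9 kcal/mol around the barrier at M06-2X/def2-TZVP with the median added: so near the sum came to the barrier at ωB97M-V/def2-TZVP in eight of ten or more of these steps. Tried on this step: 12.2 kcal/mol expected, 12.0 kcal/mol found at ωB97M-V/def2-TZVP: off by 0.2 kcal/mol, inside the allowance.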